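The bonds to be made and broken are read from the labelled atoms of `C/[N+:2]([CH2-:3])=[CH:7]\C.C[C:5]#[C:1]CO>>C[N:2]1[CH2:3][C:1](CO)=[C:5](C)[C@H:7]1C`. The step drawn here, read from left to right, is a 1,3-dipolar cycloaddition of an azomethine ylide to an alkyne. Two bonds are new on the product side: C7-C5 and C3-C1. No bond breaks outright. In the ylide, the atoms C3, N2 and C7 form an open chain. C3 is a methylene end with a formal negative charge. N2 has the formal positive charge and bears a methyl group. C7 is joined to N2 by a double bond and bears a hydrogen and a methyl group. The alkyne has a triple bond between C5 and C1, with a methyl group on C5 and a hydroxymethyl group on C1. The product is a neutral molecule with a five-membered ring of N2, C3, C1, C5 and C7, in which nitrogen is the one heteroatom. In this ring, C7-N2 drops to a single bond and C5-C1 drops to a double bond. Neither N2 nor C3 has a formal charge in the product. C1 is bonded to C3, C5 and the hydroxymethyl group, and C5 to C1, C7 and its methyl group. C7 is a stereocentre, drawn with one defined configuration, and it bears N2, C5, a methyl group and a hydrogen. One set of geometries, optimised at B3LYP-D3(BJ)/def2-SVP, serves both levels; by reaction energy is meant the difference between the separate, relaxed molecules of the two sides; all energies are electronic energies in the gas phase. For this step the calculation gives a reaction energy of -88.6 kcal/mol at B3LYP-D3(BJ)/def2-SVP and of -91.6 kcal/mol at ωB97M-V/def2-TZVP, a shift of -3.0 kcal/mol. Among the 482 steps counted for this class, the median shift is -3.8 kcal/mol and eight of ten fall between -5.5 kcal/mol and -1.4 kcal/mol; this step, one of those counted, lies inside that span. Given a further step of the class, take 3.8 kcal/mol off its reaction energy at B3LYP-D3(BJ)/def2-SVP to estimate the one at ωB97M-V/def2-TZVP, with a margin of 2.4 kcal/mol, that span's farthest reach from its median; the margin is on the shift between the two levels alone, not on how accurate either level is. For this step the rule yields -88.6 kcal/mol less 3.8 kcal/mol, that is -92.4 kcal/mol, against -91.6 kcal/mol at ωB97M-V/def2-TZVP, 0.8 kcal/mol away, inside the margin.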